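`Fc1ccccc1-c1ccccc1[C:4]1=[CH:10][C:6](=[O:2])[C:1](=[O:7])[O:3]1`

I start with what sits where. C4 carries the biaryl group with its fluorine. C4 is also bonded to the ring oxygen O3 and double-bonded to C10, which bears one hydrogen. C6 carries the carbonyl oxygen O2. C1 carries the carbonyl oxygen O7 and sits between O3 and C6. The ring has five atoms. I write the step out: `Fc1ccccc1-c1ccccc1[C:4]1=[CH:10][C:6](=[O:2])[C:1](=[O:7])[O:3]1>>Fc1ccccc1-c1ccccc1[C:4]([CH:10]=[C:6]=[O:2])=[O:3].[C-:1]#[O+:7]`.

As drawn, from left to right, this step is a loss of carbon monoxide from a furan-2,3-dione to an alpha-oxoketene.

C1 and O7 leave as carbon monoxide, so two bonds must break: O3-C1 and C1-C6. That leaves O3 on C4 alone, so O3-C4 rises to a double bond. C10-C4 drops to a single bond. C6-C10 rises to a double bond, and C1-O7 rises to a triple bond. I commit to that reading of the drawing.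

Now I take up the forecaster's line, and I keep it as an expectation. The forecaster reasoned that the bond between the two adjacent carbonyl carbons would be the weaker one. It reasoned that stretching C1-C6 would leave C1 stabilised by the lone pairs of O3. It argued that stretching O3-C1 would put an acyl-cation-like carbon next to the C6 carbonyl. So C1-C6 was expected to change ahead of O3-C1. The forecaster pictured one transition state with two stages of bond breaking. It expected the second cleavage to follow as O3 turned into the carbonyl on C4. The forecaster concluded that the transition state would be central. It guessed a figure for the barrier as well.

Energies come next, so I fix what they mean. Barriers are counted from the minimum at the reactant end of the path; unless something else is named they are given in electronic energy, in the gas phase, at B3LYP-D3(BJ)/def2-SVP. By bond order is meant the Wiberg bond order in the IAO basis, by charge the IAO charge.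

I fix my eyes on O3-C1 and C1-C6. At 1% of the stretch of the path in which the bonds change the electronic energy at B3LYP-D3(BJ)/def2-SVP in the gas phase is 5.0 kcal/mol above the minimum at the reactant end of the path, with O3-C1 at 1.46 Å (bond order 0.90), C1-C6 at 1.62 Å (0.83).

Where does the transition state lie? The transition state lies at 48% of the stretch of the path in which the bonds change.

How far have the bond changes come there? The blind forecast that the transition state would be central does not hold: judged by how far the bond changes have come at the transition state, 67% on average (under 40% early, over 60% late), the transition state is late; the per cent of the stretch says where it lies on the way, which is another measure.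

Do the two bonds change together or one after the other? The blind forecast that C1-C6 would change before O3-C1 along the path does not hold: along the path O3-C1 changes before C1-C6.

I take each bond on its own. O3-C1 is half changed at 27% of the stretch of the path in which the bonds change. C1-C6 is half changed at 42% of that stretch. At the transition state, O3-C1 is further along than C1-C6.

How high is the saddle? The calculation gives a 27.6 kcal/mol barrier in electronic energy above the minimum at the reactant end of the path at ωB97M-V/def2-TZVP//B3LYP-D3(BJ)/def2-SVP in the gas phase. Next to it stands a 28.1 kcal/mol barrier in electronic energy above the minimum at the reactant end of the path at B3LYP-D3(BJ)/def2-SVP in the gas phase. The blind forecast of 32.0 kcal/mol for the barrier in electronic energy above the minimum at the reactant end of the path at B3LYP-D3(BJ)/def2-SVP in the gas phase lies 3.9 kcal/mol over the calculated value.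

I go back to O3-C1 and C1-C6. At 51% of the stretch of the path in which the bonds change the electronic energy at B3LYP-D3(BJ)/def2-SVP in the gas phase is 28.1 kcal/mol above the minimum at the reactant end of the path, with O3-C1 at 2.09 Å (bond order 0.23), C1-C6 at 2.12 Å (0.32).

At 51% of that stretch the path is not yet at its end: the energy there lies 10.3 kcal/mol above the minimum at the product end of the path. The calculation finds a reaction energy in electronic energy between the minima at the two ends of the path at B3LYP-D3(BJ)/def2-SVP in the gas phase that comes to 17.8 kcal/mol.

In how many stages does the path run? The blind forecast that the path would run in two stages does not hold: the path runs in one stage.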